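The bonds to be made are read off `C[CH:8]=[N+:7]=[N-:5].CN(C)C(=O)C[C:4]#[CH:9]>>CN(C)C(=O)C[C:4]1=[CH:9][N:5]=[N:7][C@H:8]1C`: two new ones, C8-C4 and N5-C9. Nothing is drawn as breaking outright. Two bonds do change as drawn: C8-N7 drops to a single bond, and C4-C9 drops to a double bond.

The step drawn here, read from left to right, is a 1,3-dipolar cycloaddition of a diazo compound to an alkyne.

Which atoms meet? N5 is the end nitrogen of the diazo unit, and N7 stands between it and C8. C8 carries a methyl group and a hydrogen. On the other molecule, C9 is the alkyne carbon with the hydrogen, and C4 is the alkyne carbon joined to the methylene group that leads on to the dimethylamide group. N5 joins C9 and C8 joins C4, so the drawn product holds a ring of five atoms: C4, C9, N5, N7 and C8.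

Where do the structures come from? The saddle point and the minima on both sides were optimised at B3LYP-D3(BJ)/def2-SVP, and at the saddle point the reacting atoms form a ring of five atoms. Every other level here is a single point on those structures. What does each change of level do to the barrier? What does the barrier come to at each level? And what does the reaction energy come to?

Unless something else is named, an energy here is an electronic energy at B3LYP-D3(BJ)/def2-SVP in the gas phase and a barrier is counted from the separated molecules.

The shifts come now. Begin with a change of basis set alone: going from B3LYP-D3(BJ)/def2-SVP to B3LYP-D3(BJ)/6-31G(d)//B3LYP-D3(BJ)/def2-SVP, in electronic energy in the gas phase, lowers the barrier, counted from the separated molecules, by 1.4 kcal/mol. Next, with a different functional on that basis set, going from B3LYP-D3(BJ)/def2-SVP to M06-2X/6-31G(d)//B3LYP-D3(BJ)/def2-SVP, in electronic energy in the gas phase, raises the barrier, counted from the separated molecules, by 1.5 kcal/mol. Then, with that second functional on the remaining basis set, going from B3LYP-D3(BJ)/def2-SVP to M06-2X/def2-TZVP//B3LYP-D3(BJ)/def2-SVP, in electronic energy in the gas phase, raises the barrier, counted from the separated molecules, by 5.4 kcal/mol.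

The barriers themselves stand in the same order of levels, with the geometry's own level at the head. The saddle point stands behind an 8.0 kcal/mol barrier at B3LYP-D3(BJ)/def2-SVP in the gas phase, in electronic energy, above the separated molecules. On the first single point the calculation gives a 6.6 kcal/mol barrier at B3LYP-D3(BJ)/6-31G(d)//B3LYP-D3(BJ)/def2-SVP in the gas phase, in electronic energy, above the separated molecules. The second single point has a 9.5 kcal/mol barrier at M06-2X/6-31G(d)//B3LYP-D3(BJ)/def2-SVP in the gas phase, in electronic energy, above the separated molecules. The third comes to a 13.4 kcal/mol barrier at M06-2X/def2-TZVP//B3LYP-D3(BJ)/def2-SVP in the gas phase, in electronic energy, above the separated molecules.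

What of the other end of the step, the drawn product with its new ring? The geometry's own level has a reaction energy of -58.4 kcal/mol at B3LYP-D3(BJ)/def2-SVP in the gas phase, in electronic energy, between the separate, relaxed molecules of the two sides. The first single point gives a reaction energy of -62.3 kcal/mol at B3LYP-D3(BJ)/6-31G(d)//B3LYP-D3(BJ)/def2-SVP in the gas phase, in electronic energy, between the separate, relaxed molecules of the two sides. The second has a reaction energy of -63.5 kcal/mol at M06-2X/6-31G(d)//B3LYP-D3(BJ)/def2-SVP in the gas phase, in electronic energy, between the separate, relaxed molecules of the two sides. The third comes to a reaction energy of -55.2 kcal/mol at M06-2X/def2-TZVP//B3LYP-D3(BJ)/def2-SVP in the gas phase, in electronic energy, between the separate, relaxed molecules of the two sides.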